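The forecaster had the drawn structures, the bonds that change, the level and the medium to go on, and it had no number of the calculation. Nothing on a drawing holds an energy or a distance, so those had to come from reasoning alone. The step as drawn is `C[Se@:5](=[O:3])[CH2:9][CH2:1]CC#N>>C[Se:5][OH:3].N#CC[CH:1]=[CH2:9]`. The step drawn here, read from left to right, is a selenoxide syn elimination. The left side is one molecule, and the right side is two: `C[Se]O` and `C=CCC#N`.

Se5 carries a methyl group, the oxygen O3 and the carbon C9. C9 is a methylene end joined to C1, and C1 holds H1 and a cyanomethyl group. On the right, selenium keeps its methyl group and O3, and O3 now carries the former H1. C1 and C9 are joined by the double bond of the alkene. So H1-O3 forms, H1-C1 breaks, C9-Se5 breaks, Se5-O3 drops to a single bond, and C1-C9 rises to a double bond. The cyano group and the methyl group on selenium stay as drawn on both sides.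

What can be reasoned from that drawing? The forecaster reasoned that the selenium-oxygen bond was long and strongly polarised. It reasoned that O3 would then be strongly basic and well placed to reach H1. The forecaster thought that the carbon-selenium bond was weak and long and would yield easily. It judged that the cyanomethyl group on C1 would slightly acidify H1 and help the hydrogen transfer. The forecaster assumed that the methyl group on selenium would take no part. The forecaster concluded that these features would keep the barrier down.

The forecaster expected C9-Se5 to be stretched moderately at the transition state. It expected H1-C1 to be broken partway, with H1 substantially bound to O3 at that point. The forecaster reasoned that all these bond changes would stand near mid-course, and that the transition state would be central.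

The drawing goes no further than that, and the calculation takes over from here. The height of the climb comes first. Barriers are counted from the minimum at the reactant end of the path; unless something else is named they are given in electronic energy, in the gas phase, at ωB97M-V/def2-TZVP//B3LYP-D3(BJ)/def2-SVP. For this step the calculation arrives at a barrier in electronic energy above the minimum at the reactant end of the path at ωB97M-V/def2-TZVP//B3LYP-D3(BJ)/def2-SVP in the gas phase that comes to 27.2 kcal/mol. The blind forecast of 18.0 kcal/mol for the barrier in electronic energy above the minimum at the reactant end of the path at ωB97M-V/def2-TZVP//B3LYP-D3(BJ)/def2-SVP in the gas phase was 9.2 kcal/mol too low. For the whole step there is a reaction energy in electronic energy between the minima at the two ends of the path at ωB97M-V/def2-TZVP//B3LYP-D3(BJ)/def2-SVP in the gas phase that comes to -0.1 kcal/mol. The path runs in one stage.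

With the height settled, the next question is where the atoms stand at the top of the climb. Take the carbon-hydrogen bond on C1: the optimised structures have an H1-C1 distance of 1.10 Å at the reactant end of the path and an H1-C1 distance of 1.34 Å at the transition state. The forecast of 1.35 Å for H1-C1 was 0.01 Å too long, which counts as a hit. The selenium side is the other bond to check, and there the computed path has a C9-Se5 distance of 2.01 Å at the reactant end of the path and a C9-Se5 distance of 2.47 Å at the transition state. The forecast of 2.25 Å for C9-Se5 was 0.22 Å too short. The oxygen side gives an H1-O3 distance of 1.27 Å and an H1-O3 distance of 0.97 Å at the product end of the path.

Distances give positions only, so next come charges and bond orders. The bond orders are of Wiberg's kind, in the IAO basis and the charges are IAO charges, at B3LYP-D3(BJ)/def2-SVP. Among the reacting atoms stand Se5 with a charge of 1.09 e at the reactant end of the path and Se5 with a charge of 0.72 e at the transition state. The oxygen partner offers O3 with a charge of -0.88 e at the reactant end of the path and O3 with a charge of -0.71 e at the transition state. For the migrating hydrogen there are H1 with a charge of 0.14 e at the reactant end of the path and H1 with a charge of 0.23 e at the transition state.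

The two bonds to H1 stand as H1-O3 with a bond order of 0.42 and H1-C1 with a bond order of 0.47. Around C9 the calculation shows C9-Se5 with a bond order of 0.48 and C1-C9 with a bond order of 1.34. The bond order of H1-C1 at the transition state, 0.47, and that of C9-Se5, 0.48, are about the same. H1-O3 has covered 50% of the way to its product bond order at the transition state, and H1-C1 has covered 51% of the way to its product bond order. C9-Se5 has covered 43% of the way to its product bond order. Along the path H1-C1 and H1-O3 change together, and H1-C1 and H1-O3 are about equally far along at the transition state. The three forming and breaking bonds have made 48% of their change in bond order on average at the transition state, with a synchronicity of 0.95 at the transition state. As to the look of the whole transition state, the blind forecast that the transition state would be central holds: the transition state is central.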